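The discussion opens at the reactant end of the path, with `CNC(=O)[CH2:7][CH2:6][Se@:9](C)=[O:4]`. Its selenium atom, Se9, is bonded to a methyl group, to the oxygen O4 by a double bond as drawn, and to the methylene carbon C6. C6 is bonded to C7, which carries two hydrogens, one of them named H7, and the carbonyl carbon of an amide whose nitrogen bears a methyl group. The step under review is drawn as `CNC(=O)[CH2:7][CH2:6][Se@:9](C)=[O:4]>>CNC(=O)[CH:7]=[CH2:6].C[Se:9][OH:4]`. As drawn, from left to right, this step is a selenoxide syn elimination.

Reading the two sides against each other, one bond forms and two break. H7-O4 forms. H7-C7 breaks, and C6-Se9 breaks. Se9-O4 drops to a single bond, C7-C6 rises to a double bond, and C6 becomes a methylene end in the alkene `[CH2:6]=[CH:7]C(=O)NC`. Selenium keeps its methyl group and O4, and O4 carries the former H7 in `C[Se:9][OH:4]`. So H7 moves from C7 to O4 within the one reactant molecule, and Se9 parts from C6.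

The drawing names the bonds involved. The height of the barrier, the place of the transition state on the path and the timing of the changes at H7 remain open, and the calculation is the place to look for them. Two conventions apply from here on. What follows is electronic energy at B3LYP-D3(BJ)/def2-SVP in the gas phase wherever nothing else is named, with each barrier counted from the minimum at the reactant end of the path. The bond orders are of Wiberg's kind, in the IAO basis and the charges are IAO charges.

Any reading of the path begins with H7, O4, C7, C6 and Se9, the atoms whose bonds are in question. 1% into the stretch of the path in which the bonds change, the electronic energy at B3LYP-D3(BJ)/def2-SVP in the gas phase stands at 6.2 kcal/mol above the minimum at the reactant end of the path; H7-O4 is 2.01 Å long (bond order 0.05), H7-C7 is 1.11 Å long (0.87), C6-Se9 is 2.11 Å long (0.82).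

Where on the path does the transition state lie? The transition state comes at 38% of the stretch of the path in which the bonds change. What do the atoms around H7 and Se9 show at that point? 38% into the stretch of the path in which the bonds change, the electronic energy at B3LYP-D3(BJ)/def2-SVP in the gas phase stands at 20.7 kcal/mol above the minimum at the reactant end of the path; H7-O4 is 1.29 Å long (bond order 0.41), H7-C7 is 1.34 Å long (0.47), C6-Se9 is 2.46 Å long (0.48). How high is the barrier? The calculation finds a barrier in electronic energy above the minimum at the reactant end of the path at B3LYP-D3(BJ)/def2-SVP in the gas phase that comes to 20.7 kcal/mol. Beside that figure stands a barrier in electronic energy above the minimum at the reactant end of the path at ωB97M-V/def2-TZVP//B3LYP-D3(BJ)/def2-SVP in the gas phase that comes to 27.9 kcal/mol.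

Do H7-C7 and H7-O4 change together or one after the other? Along the path H7-C7 and H7-O4 change together. And how do these two bonds stand relative to each other at the transition state? At the transition state, H7-C7 and H7-O4 are about equally far along. How far has the bond change as a whole come at that saddle point? The three forming and breaking bonds have made 47% of their change in bond order at the transition state, on average: by that measure (under 40% early, over 60% late) it is central; where it lies on the way, in per cent of the stretch, is another measure. The path has a single stage.

Then the view returns to H7, O4, C7, C6 and Se9. 99% into the stretch of the path in which the bonds change, the electronic energy at B3LYP-D3(BJ)/def2-SVP in the gas phase stands at 3.4 kcal/mol above the minimum at the reactant end of the path; H7-O4 is 0.98 Å long (bond order 0.81), H7-C7 is 2.05 Å long (0.05), C6-Se9 is 2.98 Å long (0.08). At 99% of that stretch the path is not yet at its end: the energy there lies 4.4 kcal/mol above the minimum at the product end of the path. The step comes with a reaction energy of -1.0 kcal/mol in electronic energy between the minima at the two ends of the path at B3LYP-D3(BJ)/def2-SVP in the gas phase. On the same geometries the more reliable ωB97M-V/def2-TZVP gives this step a reaction energy of +2.0 kcal/mol. In electronic energy the step is therefore uphill, not downhill.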